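Student: How much does the barrier of this step depend on the level of theory?

Tutor: Let us begin with the groups, in the reaction as drawn: `C[Si](C)(C)/[CH:4]=[CH:3]\[CH:6]=[CH2:2].FC[CH:8]=[O:5]>>C[Si](C)(C)[C@@H:4]1[CH:3]=[CH:6][CH2:2][C@H:8](CF)[O:5]1`. Read the left side atom by atom. The chain runs C4, C3, C6, C2. A trimethylsilyl group sits on C4, C2 is a bare methylene end, and C3 and C6 carry hydrogen alone. In the aldehyde, C8 carries a fluoromethyl group and a hydrogen, and O5 is its oxygen. As drawn, from left to right, this step is a hetero-Diels-Alder reaction of a diene with a heterodienophile. Now look across to the right side. Two bonds form, C2-C8 and C4-O5, and they close a six-membered ring. C6-C3 rises to a double bond. C3-C4 and C2-C6 drop to single bonds, and so does C8-O5. The trimethylsilyl group stays on C4 and the fluoromethyl group stays on C8.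

The saddle point between the two sides is exo, with its reacting atoms in a ring of six atoms. Its geometry, like that of the minima on both sides, was optimised at B3LYP-D3(BJ)/def2-SVP, and every other level is a single point on those structures. The setting, unless another is named: electronic energy, B3LYP-D3(BJ)/def2-SVP, the gas phase, with a barrier measured from the separated molecules. Two questions are open. What does each of the other levels do to the barrier, and in which direction? And what height does each level give?

Take the three other levels in turn, by the names of their functionals and then by their basis sets. To begin, with B3LYP-D3(BJ)/def2-SVP as the reference, B3LYP/6-31G(d)//B3LYP-D3(BJ)/def2-SVP gives a barrier, counted from the separated molecules, that is 9.0 kcal/mol higher, in electronic energy in the gas phase. Next in turn, with B3LYP-D3(BJ)/def2-SVP as the reference, M06-2X/6-311+G(d,p)//B3LYP-D3(BJ)/def2-SVP gives a barrier, counted from the separated molecules, that is 5.2 kcal/mol higher, in electronic energy in the gas phase. For the third, with B3LYP-D3(BJ)/def2-SVP as the reference, M06-2X/def2-TZVP//B3LYP-D3(BJ)/def2-SVP gives a barrier, counted from the separated molecules, that is 6.8 kcal/mol higher, in electronic energy in the gas phase.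

With those shifts in hand, here are the heights themselves, the geometry's own level leading and the others in the same order: one set of structures, the saddle point and the minima on both sides as optimised at B3LYP-D3(BJ)/def2-SVP, gives a barrier in electronic energy above the separated molecules in the gas phase of 19.7 kcal/mol at B3LYP-D3(BJ)/def2-SVP, 28.7 kcal/mol at B3LYP/6-31G(d), 24.9 kcal/mol at M06-2X/6-311+G(d,p) and 26.5 kcal/mol at M06-2X/def2-TZVP.

Your question covers the barrier, yet the two sides of the step also have an energy difference at each level. What value does each level give for it? The geometry's own level comes with a -30.2 kcal/mol reaction energy between the separate, relaxed molecules of the two sides, in electronic energy at B3LYP-D3(BJ)/def2-SVP in the gas phase. The first single point comes with a -22.8 kcal/mol reaction energy between the separate, relaxed molecules of the two sides, in electronic energy at B3LYP/6-31G(d)//B3LYP-D3(BJ)/def2-SVP in the gas phase. The second comes with a -31.4 kcal/mol reaction energy between the separate, relaxed molecules of the two sides, in electronic energy at M06-2X/6-311+G(d,p)//B3LYP-D3(BJ)/def2-SVP in the gas phase. The third comes with a -30.2 kcal/mol reaction energy between the separate, relaxed molecules of the two sides, in electronic energy at M06-2X/def2-TZVP//B3LYP-D3(BJ)/def2-SVP in the gas phase.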